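`c1ccc([CH:4]=[N+:9]=[N-:7])cc1.C/[CH:1]=[CH:6]/C=O`

Today's case rests on a ring of five reacting atoms at the saddle point, C4, N9, N7, C1 and C6, and you can read them off this reaction as drawn: `c1ccc([CH:4]=[N+:9]=[N-:7])cc1.C/[CH:1]=[CH:6]/C=O>>C[C@@H:1]1[N:7]=[N:9][C@H:4](c2ccccc2)[C@H:6]1C=O`.

As drawn, from left to right, this step is a 1,3-dipolar cycloaddition of a diazo compound to an alkene.

What is the diazo compound here? Look to the left of the arrow. A phenyl ring carries C4, and C4 bears one hydrogen as well. C4 is joined to N9 and N9 to N7, each by a double bond as drawn. N9 carries a formal positive charge, the terminal N7 carries a formal negative charge, and the molecule as a whole is neutral.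

And the alkene? It is an open-chain aldehyde. C1 bears a methyl group and one hydrogen, C6 bears an aldehyde group and one hydrogen, and C1 and C6 share a double bond, drawn trans.

Which atoms meet? You have two bonds that form. C4-C6 joins the diazo carbon to the alkene carbon that bears the aldehyde group. N7-C1 joins the terminal nitrogen to the alkene carbon that bears the methyl group.

What becomes of the bonds already there? C4-N9 drops to a single bond, and C6-C1 drops to a single bond. Between N7 and N9 the drawing shows a double bond on both sides of the arrow.

On the right you find one neutral molecule with a new five-membered ring that holds two neighbouring nitrogens. In that ring C4 now bears the phenyl ring, C6 the aldehyde group and C1 the methyl group, each with one hydrogen, and all three are drawn as stereocentres.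

B3LYP-D3(BJ)/def2-SVP for energies, geometries and harmonic frequencies alike, ideal gases at 298.15 K and 1 atm each; in this class two molecules meet at the saddle point, and barriers count from the separated molecules.

The Gibbs free energy of activation is the electronic barrier plus the changes in zero-point energy and thermal enthalpy, plus the entropy term, which is minus the temperature times the change in entropy.

A correction of +14.1 kcal/mol leads from 9.8 kcal/mol in electronic energy to 23.9 kcal/mol in free energy.

The entropy term alone comes to +13.2 kcal/mol: at the saddle point two molecules move as one unit, and free motion has turned into vibration.

In the 641 reactions counted for this class the median correction is +14.4 kcal/mol, four in five from +13.4 kcal/mol to +15.5 kcal/mol; here it lies inside that range.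

A margin of 1.1 kcal/mol around the electronic barrier plus 14.4 kcal/mol took in at least four in five of these reactions: keep it for a further reaction.

This reaction's own sum, 24.2 kcal/mol, misses the computed 23.9 kcal/mol by 0.3 kcal/mol: inside the margin.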